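The question is which bonds change in the step `FC(F)(F)c1ccc([C:1]#[CH:2])cc1.C[B:8](C)[Cl:3]>>C[B:8](C)/[C:1](c1ccc(C(F)(F)F)cc1)=[CH:2]\[Cl:3]`, what each molecule is, and what stands at the reacting atoms on each side. C1-B8 and C2-Cl3 have to be made, and B8-Cl3 has to be broken. As drawn, from left to right, this step is a haloboration of an alkyne, boron and the halogen adding to one side over four centres.

The left side holds two molecules. The first is a terminal alkyne: a triple bond joins C1 and C2, C2 carries one hydrogen, and C1 is bonded to a benzene ring. That ring has two substituents para to each other, the alkyne unit and a trifluoromethyl group. The second molecule is chlorodimethylborane, in which B8 carries two methyl groups and Cl3. That makes three neighbours for B8, and no atom of this molecule has a formal charge.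

The right side holds one molecule, an alkenyl borane. The link between C1 and C2 is a double bond here, drawn triple on the left side. C1 carries B8 and the aryl ring, and it has no hydrogen. C2 carries Cl3 and one hydrogen. The neighbours of B8 on this side are the two methyl groups and C1, three carbon atoms, and B8 holds no chlorine. The drawing places B8 and Cl3 cis to each other across C1-C2, which puts the aryl ring cis to the hydrogen on C2.

Both levels are run on one set of geometries, from B3LYP-D3(BJ)/def2-SVP; a reaction energy is the difference between the separate, relaxed molecules of the two sides; the energies are electronic, in the gas phase. This step's reaction energy is -12.5 kcal/mol at B3LYP-D3(BJ)/def2-SVP and -9.7 kcal/mol at ωB97M-V/def2-TZVP: a shift of +2.8 kcal/mol. Among the 62 steps counted for this class, the shift has a median of +3.8 kcal/mol, eight of ten from +2.6 kcal/mol to +4.3 kcal/mol; this step is among those counted and lies inside that span. As to a further step of the class, the class's rule gives its reaction energy at ωB97M-V/def2-TZVP as the one at B3LYP-D3(BJ)/def2-SVP plus 3.8 kcal/mol, with a margin of 1.2 kcal/mol, that span's farthest reach from its median; such a margin covers the move from one level to the other and says nothing of the error left at the second. Worked on this step, -12.5 kcal/mol plus 3.8 kcal/mol makes -8.7 kcal/mol; at ωB97M-V/def2-TZVP the calculation gives -9.7 kcal/mol, a gap of 1.0 kcal/mol, inside the margin.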